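`[CH:8]#[N+:4][S-:3].CO[C:9]1=[CH:1]CCC1=O>>CO[C@:9]12C(=O)CC[C@H:1]1[S:3][N:4]=[CH:8]2`

`FC(F)[C:8]#[N+:4][S-:3].CO[C:9]1=[CH:1]CCC1=O>>CO[C@:9]12C(=O)CC[C@H:1]1[S:3][N:4]=[C:8]2C(F)F`

The two reactions drawn here belong to one class: read from left to right, each is a 1,3-dipolar cycloaddition of a nitrile sulfide to an alkene.

The two structures differ at one position: C8 of the nitrile sulfide carries a hydrogen atom in the hydrogen member and a difluoromethyl group in the difluoromethyl member. That group stands directly on C8, one of the atoms at which a new bond forms. In the nitrile sulfide, C8 is triply bonded to N4, which bears the formal positive charge, and N4 is bonded to S3, which bears the formal negative charge. The alkene is the same in both members. It is a five-membered cyclic ketone with a methoxy group on one carbon of its ring double bond. That methoxy-bearing carbon is C9, which is also bonded to the carbonyl carbon, and its partner in the double bond is C1, which bears a hydrogen. In both members two bonds form, C8-C9 and S3-C1, and none is drawn as breaking. C9-C1 drops to a single bond, and C8-N4 is drawn as a double bond in the product. Each product consists of two five-membered rings sharing one bond. The new ring runs through C9, C1, S3, N4 and C8, and C9 keeps its methoxy group.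

The level B3LYP-D3(BJ)/def2-SVP and the gas phase hold for every barrier here; each structure is optimised at B3LYP-D3(BJ)/def2-SVP, and the harmonic frequencies are computed on it at the same level; two barriers that lie 1.0 kcal/mol or less apart count as too close to call; for either member a barrier is the height above the separated molecules; for the free energies every molecule counts as an ideal gas at 1 atm and 298.15 K; two freely moving molecules have become one body at the saddle point, which trades translation and rotation for vibration, and the free energy counts this trade where the electronic energy does not.

The hydrogen member's barrier stands at 6.5 kcal/mol and the difluoromethyl member's at 2.1 kcal/mol in electronic energy; between the two lies a gap of 4.4 kcal/mol, the difluoromethyl member being the lower.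

In free energy the calculation gives 18.6 kcal/mol for the hydrogen member and 17.0 kcal/mol for the difluoromethyl member: the difluoromethyl member has the lower one, by 1.6 kcal/mol.

The change from electronic energy to free energy moves the hydrogen member's barrier by +12.1 kcal/mol and the difluoromethyl member's by +14.9 kcal/mol: the gap (the difluoromethyl member's barrier less the hydrogen member's) goes from -4.4 kcal/mol to -1.6 kcal/mol and so moves by 2.8 kcal/mol.

Across 522 counted pairs of 364 reactions in this class, the sizes of the moves have these medians: 13.0 kcal/mol for a barrier, 0.5 kcal/mol for a gap; for eight of ten gaps the move is 1.0 kcal/mol or less; the order that is called in electronic energy, in 284 pairs, stands in free energy in 229, is turned round in 1 and is too close to call in 54; this pair is one of those counted.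

Where a further pair of the class comes in, take the gap in electronic energy as the estimate of the gap in free energy, usually to within 1.0 kcal/mol; a single barrier is another matter: its median move, 13.0 kcal/mol, is at least twice the gap's, 0.5 kcal/mol; the 1.0 kcal/mol comes from the spread of the gaps' moves and holds nothing of the error of the harmonic treatment.

This pair's own move of the gap, 2.8 kcal/mol, lies beyond the 1.0 kcal/mol of eight in ten; the order of the two holds, with the difluoromethyl member the lower in electronic energy as in free energy.

How often such an estimate holds was counted on some computed cases of the class; for further cases it may hold less often.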